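`C[CH:8]=[N+:6]=[N-:9].c1ccc([N:3]=[C:4]=[S:5])cc1`

Let us start with what sits on the board. On the left stands a small diazo compound: C8 carries a methyl group and one hydrogen, and it is bonded to N6, which is bonded in turn to the end nitrogen N9. As drawn, N6 has the formal positive charge and N9 the formal negative one. Its partner is an isothiocyanate: C4 lies between N3 and S5, and N3 carries the phenyl group. Here is the step: `C[CH:8]=[N+:6]=[N-:9].c1ccc([N:3]=[C:4]=[S:5])cc1>>C[C@H:8]1[N:6]=[N:9]/[C:4](=[N:3]/c2ccccc2)[S:5]1`. The step drawn here, read from left to right, is a 1,3-dipolar cycloaddition of a diazo compound to an isothiocyanate. This way round at the carbon-sulfur double bond is one of several ways in which these two partners could add: at either double bond of the isothiocyanate group, and either way round at each; calculation alone does not settle which way such partners take in an experiment.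

Now we read the drawing. C8-S5 is a new bond, and N9-C4 is a new bond. C8-N6 drops to a single bond. S5-C4 drops to a single bond. The product has a five-membered ring of C8, N6, N9, C4 and S5, with no formal charges left. N3 stands outside that ring, bonded to C4, and it still carries the phenyl group. The methyl group stays on C8.

What is open? How high is the saddle point at the level that located it? What do other levels give on those structures, and how far apart do the numbers lie?

We optimise the saddle point and the minima on both sides at B3LYP-D3(BJ)/def2-SVP, and every other level is a single point on those geometries. For what comes next, energies are given in electronic energy at B3LYP-D3(BJ)/def2-SVP in the gas phase and a barrier is counted from the separated molecules, unless something else is named. The optimised saddle point has a barrier that comes to 17.4 kcal/mol above the separated molecules, in electronic energy at B3LYP-D3(BJ)/def2-SVP in the gas phase. The first single point changes the basis set alone, and there we find a barrier that comes to 18.8 kcal/mol above the separated molecules, in electronic energy at B3LYP-D3(BJ)/def2-TZVP//B3LYP-D3(BJ)/def2-SVP in the gas phase. The second single point changes the functional as well, and it gives a barrier that comes to 19.0 kcal/mol above the separated molecules, in electronic energy at ωB97M-V/def2-TZVP//B3LYP-D3(BJ)/def2-SVP in the gas phase.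

What about the two ends of the step, the separated partners against the ring? The optimised minima have a reaction energy that comes to -16.0 kcal/mol between the separate, relaxed molecules of the two sides, in electronic energy at B3LYP-D3(BJ)/def2-SVP in the gas phase. The first single point brings a reaction energy that comes to -14.9 kcal/mol between the separate, relaxed molecules of the two sides, in electronic energy at B3LYP-D3(BJ)/def2-TZVP//B3LYP-D3(BJ)/def2-SVP in the gas phase. The second brings a reaction energy that comes to -22.6 kcal/mol between the separate, relaxed molecules of the two sides, in electronic energy at ωB97M-V/def2-TZVP//B3LYP-D3(BJ)/def2-SVP in the gas phase.

Back to the saddle point, and to the distance between levels, taken in the same order. For the first single point, from B3LYP-D3(BJ)/def2-SVP to B3LYP-D3(BJ)/def2-TZVP//B3LYP-D3(BJ)/def2-SVP the barrier, counted from the separated molecules, rises by 1.4 kcal/mol; both barriers are in electronic energy in the gas phase. For the second, from B3LYP-D3(BJ)/def2-SVP to ωB97M-V/def2-TZVP//B3LYP-D3(BJ)/def2-SVP the barrier, counted from the separated molecules, rises by 1.6 kcal/mol; both barriers are in electronic energy in the gas phase.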